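`CC[N+:5](=[CH2:8])[O-:9].C[C:2](CO)=[CH2:7]`

Notes for later, so I can redo this step from the drawing alone. Start with the ring: five atoms take part, C8, N5 and O9 on one side and C2 and C7 on the other. Written out, the reaction is `CC[N+:5](=[CH2:8])[O-:9].C[C:2](CO)=[CH2:7]>>CC[N:5]1[CH2:8][CH2:7][C@:2](C)(CO)[O:9]1`.

As drawn, from left to right, this step is a 1,3-dipolar cycloaddition of a nitrone to an alkene.

Reading the left side: the nitrone `CC[N+:5](=[CH2:8])[O-:9]` has N5 carrying an ethyl group and a formal positive charge, C8 is a methylene end doubly bonded to N5, and O9 is bonded to N5 and holds a formal negative charge. So C8, N5 and O9 form a chain of three atoms. The alkene `C[C:2](CO)=[CH2:7]` has C2 carrying a methyl group and a hydroxymethyl group, doubly bonded to C7, which is the other methylene end.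

On the right, `CC[N:5]1[CH2:8][CH2:7][C@:2](C)(CO)[O:9]1` is a five-membered ring running N5, C8, C7, C2, O9 and back to N5. N5 keeps its ethyl group, the formal charges on N5 and O9 are gone, and C2 is now a stereocentre with its methyl and hydroxymethyl groups still attached.

Comparing the two sides, two bonds form. C8-C7 joins the two methylene ends, and O9-C2 joins the oxygen to the substituted alkene carbon. C8-N5 drops to a single bond, and C7-C2 drops to a single bond. N5-O9 is drawn single on both sides. The path worked out here is the endo one, with the methyl group on C2 as the reference group.

Conventions for everything below: unless something else is named, barriers are counted from the complex of the two partners and given in electronic energy, in the gas phase, at B3LYP-D3(BJ)/def2-SVP. The charges are IAO charges and the bond orders are of Wiberg's kind, in the IAO basis.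

The atoms to watch are C8 with C7 and O9 with C2: once 2% of the stretch of the path in which the bonds change lies behind, the electronic energy at B3LYP-D3(BJ)/def2-SVP in the gas phase has come to 7.2 kcal/mol above the complex of the two partners; C8-C7 measures 2.73 Å (bond order 0.06), O9-C2 measures 2.63 Å (0.05).

Where does the transition state lie? 45% of the stretch of the path in which the bonds change lies before the transition state.

How far have the forming bonds got there, by bond order? The two forming bonds have made 36% of their change in bond order at the transition state, on average: by that measure (under 40% early, over 60% late) it is early; where it lies on the way, in per cent of the stretch, is another measure.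

How high is the saddle point? The climb comes out as a 16.3 kcal/mol barrier above the complex of the two partners, in electronic energy at B3LYP-D3(BJ)/def2-SVP in the gas phase. Beside it stands a 19.3 kcal/mol barrier above the complex of the two partners, in electronic energy at ωB97M-V/def2-TZVP//B3LYP-D3(BJ)/def2-SVP in the gas phase. Along the path the bonds change in one stage.

Back to C8-C7 and O9-C2 once more: once 99% of the stretch of the path in which the bonds change lies behind, the electronic energy at B3LYP-D3(BJ)/def2-SVP in the gas phase has come to 16.2 kcal/mol below the complex of the two partners; C8-C7 measures 1.56 Å (bond order 0.97), O9-C2 measures 1.60 Å (0.82).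

The path goes on beyond the point at 99% of that stretch: the energy there is still 5.1 kcal/mol above the minimum at the product end of the path. The calculation gives a -21.3 kcal/mol reaction energy between the minima at the two ends of the path, in electronic energy at B3LYP-D3(BJ)/def2-SVP in the gas phase.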